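Look at the board with me, and keep your eye on one nitrogen and one bromine: `c1ccc(c(C)c1Cl)-c1cc(n(c2c1cc([C@](c1ccc(cc1)Cl)([N:1](CCC[CH2:6][Br:5])C)c1cncn1C)cc2)C)=O>>c1(-c2cc(n(C)c3ccc(cc32)[C@](c2ccc(Cl)cc2)([N+:1]2([CH2:6]CCC2)C)c2n(cnc2)C)=O)c(c(Cl)ccc1)C.[Br-:5]`.

The forecaster reasoned from these structures that a neutral molecule would become an ion pair. The change drawn is a displacement of bromide by an amine of the same chain, which closes a ring. What has to change? N1-C6 forms and C6-Br5 breaks. Count the new ring in the product and you get five atoms. The ring nitrogen in the product bears a formal positive charge, and bromide is a separate anion.

Put yourself in the forecaster's place, with structures and no numbers. What should the separation of those charges cost? The forecaster reasoned that the whole cost would fall on the barrier. It expected the carbon-bromine bond to be substantially stretched at the saddle point.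

What would help? The forecaster argued that bromide would be a good leaving group. It reasoned that the tether would largely remove the penalty of approach. It thought that closing a five-membered ring should cost little.

And what would hurt? The forecaster pictured N1 on a fully substituted carbon with three aryl-type groups. It expected that neighbourhood to raise the barrier somewhat and to keep the nitrogen from approaching closely. It expected N1-C6 to be somewhat long but well developed at the saddle point. The forecaster concluded with three guesses: one for the barrier and one for each of the two changing bonds.

Now you can open the calculation. OrbMol v2 (a neural network potential) produced the coordinates and energies. Counting starts at the minimum on the reactant side, with gas-phase electronic energy, unless said otherwise.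

How high is the barrier, then? For this ring closure you get a 34.5 kcal/mol barrier. The blind guess of 26.0 kcal/mol for the barrier lies 8.5 kcal/mol under the calculated value. One starting conformer stands behind the barrier.

And what of the energy of the products? The step comes with a reaction energy of 18.6 kcal/mol, from the first minimum to the last, with the products together as an ion pair.

Now look at the bonds themselves. The bond orders are of Wiberg's kind, taken from GFN2-xTB. How far have they changed at the saddle point? You read off N1-C6 with a bond order of 0.39 at the saddle point and C6-Br5 with a bond order of 0.49.

What about the distances? For the new bond, the optimised structures give N1-C6 measuring 1.55 Å at the product end and N1-C6 at 1.98 Å in the transition structure. The forecast of 2.05 Å for N1-C6 is 0.07 Å longer than the calculated value.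

The bond to bromine gets the same treatment, and here you find C6-Br5 measuring 1.95 Å at the reactant end of the path and C6-Br5 at 2.59 Å in the transition state. The forecast of 2.58 Å for C6-Br5 is 0.01 Å shorter than the calculated value. The potential approximates ωB97M-V/def2-TZVPD. The uphill reaction energy belongs to the gas phase. A polar solvent stabilises the ammonium and bromide ions, and there such a ring closure runs downhill.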